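Ammonia adds to an imine in the step `[H]/[N:4]=[CH:2]\C1(C)CN1C.[NH3:5]>>CN1CC1(C)[CH2:2][NH:4][NH2:5]`, giving one product molecule. How high is the barrier, and is the transition state early, central or late? On the convention of the answer: energies are given in electronic energy at B3LYP-D3/TZVP in the gas phase, unless something else is named, and a barrier is counted from the separate reactants, each as the data set optimised it on its own. The energies are the RGD1 data set's own, at B3LYP-D3/TZVP; the set assigned the saddle point to this reaction with a trained classifier and reports no path followed from it at a DFT level; bond orders and charges are ours, at B3LYP-D3(BJ)/def2-SVP on the data set's geometries.

Which bonds change? In the reactants, H5 is bonded to N5 of ammonia, and C2 is joined to N4 by a double bond. In the product, the former H5 is bonded to C2 and N5 is bonded to N4. So C2-H5 forms, N4-N5 forms, N5-H5 breaks, and C2-N4 drops to a single bond. The three-membered ring with its two methyl groups is drawn alike on both sides.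

What shape does the saddle point have? The reacting atoms C2, N4, N5 and H5 form a ring of four atoms, and both partners of the addition belong to it.

How high would one put the barrier from the structures alone? The forecaster reasoned that the hydrogen goes to the carbon against the natural polarisation of the imine. It reasoned that the nucleophilic nitrogen of ammonia is forced onto the imine nitrogen. The forecaster judged a bond between two nitrogen atoms to be weak beside one between carbon and nitrogen. It thought that the small ring would impose sharp angles on the bridging hydrogen. The forecaster therefore expected a barrier above those of ordinary polar additions, like those of other four-centre hydrogen shifts to carbon.

For this case the calculation gives a barrier of 85.9 kcal/mol in electronic energy at B3LYP-D3/TZVP in the gas phase (above the separate reactants, each as the data set optimised it on its own). On the height: the blind forecast of 47.0 kcal/mol for the barrier in electronic energy at B3LYP-D3/TZVP in the gas phase (above the separate reactants, each as the data set optimised it on its own) was 38.9 kcal/mol too low.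

What does the other direction cost? Between the two sides the calculation gives a reaction energy of 13.0 kcal/mol in electronic energy at B3LYP-D3/TZVP in the gas phase (between the molecules of the two sides, each as the data set optimised it on its own). For the way back it gives a reverse barrier of 72.9 kcal/mol in electronic energy at B3LYP-D3/TZVP in the gas phase (above the product as the data set optimised it on its own).

Where is the hydrogen at the saddle point? The forecaster expected the bond from H5 to the ammonia nitrogen to be stretched substantially. It expected the new bond from H5 to carbon to be long still.

The calculated saddle point shows lengths of 1.30 Å for C2-H5 and 2.08 Å for N4-N5 and 1.46 Å for N5-H5 at the transition state. On the forming bond to carbon: the forecast of 1.45 Å for C2-H5 was 0.15 Å too long, which counts as a hit. On the breaking bond to nitrogen: the forecast of 1.28 Å for N5-H5 was 0.18 Å too short.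

How far has each bond changed there? A word on the measure comes before the values: bond orders are Wiberg bond orders in the IAO basis and charges are IAO charges, at B3LYP-D3(BJ)/def2-SVP on the data set's geometries. The ring holds C2-H5 with a bond order of 0.51 at the transition state, N4-N5 with a bond order of 0.66 and N5-H5 with a bond order of 0.40. The imine bond appears as C2-N4 with a bond order of 1.30. On the shares of change: C2-H5 has made 54% of its change in bond order, and N5-H5 has made 58% of its change in bond order. For the hydrogen's two bonds, N5-H5 and C2-H5 are about equally far along at the transition state. For the bond between the nitrogens, N4-N5 has made 66% of its change in bond order at the transition state.

What kind of transition state is it, then? Over the ring, on average the three forming and breaking bonds stand at 59% of their change in bond order, and the calculation gives a synchronicity of 0.95 at the transition state. On its position: this is a central transition state.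

Answer: a barrier of 85.9 kcal/mol in electronic energy at B3LYP-D3/TZVP in the gas phase (above the separate reactants, each as the data set optimised it on its own); a central transition state.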